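On seeing the two structures, the forecaster thought of a ring closure in which both new bonds would be made in the same act. The forecaster reasoned that the methoxy group would push electron density toward the far end of its four-carbon chain. It reasoned likewise that the aldehyde group would draw density away from the far carbon of its own double bond. The forecaster concluded that these two remote carbons should pair up. It expected their bond to be the one further on at the saddle point, and it expected the bond between the two substituted carbons to stay long. The forecaster argued that this pairing of push and pull should bring the barrier down. With one bond still long, the forecaster judged that the transition state should come early.

What has to be known before any of this can be tested? To begin with, who is who: partner A is `[CH2:2]=[CH:5]/[CH:1]=[CH:8]/OC`, which bears C1, C2, C5 and C8, and partner B is `[CH2:9]=[CH:3]C=O`, which bears C3 and C9. As drawn, C2-C9 forms and C8-C3 forms, and the product is the ring `CO[C@H:8]1[CH:1]=[CH:5][CH2:2][CH2:9][C@H:3]1C=O`, in which the methoxy-bearing C8 stands next to the aldehyde-bearing C3. At the saddle point the reacting atoms form a ring of six, endo, with partner A s-cis.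

How long is the bond between the two unsubstituted ends? The optimised saddle point has C2-C9 measuring 2.02 Å at the transition state. The forecast of 2.10 Å for C2-C9 was 0.08 Å too long, which counts as a hit. For scale, the same contact ends as C2-C9 measuring 1.53 Å at the product end of the path.

And the other new bond, between the two substituted carbons? Here the geometry shows C8-C3 measuring 2.69 Å at the transition state. On this second distance, the forecast of 2.60 Å for C8-C3 was 0.09 Å too short, which counts as a hit.

Lengths alone do not say how much bonding there is, and a measure is needed: bond orders are Wiberg bond orders in the IAO basis, at B3LYP-D3(BJ)/def2-SVP. By that measure C2-C9 has made 47% of its change in bond order at the transition state, and C8-C3 has made 15% of its change in bond order. The diene and the alkene can be asked the same question; the calculation finds a C5-C1 bond order of 1.36 and a C9-C3 bond order of 1.42. Does the path pause anywhere between the two closures? Along the path the bonds change in one stage.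

How high is the climb? A convention must be fixed before any energy is quoted: what follows is electronic energy with zero-point energy at ωB97M-V/def2-TZVP on geometries from B3LYP-D3(BJ)/def2-SVP in the gas phase wherever nothing else is named, with each barrier counted from the separated molecules. What each molecule pays to reach its shape at the saddle point, and what the pair gets back, is known on the geometry level: the 15.6 kcal/mol of electronic energy to distort partner A, the 11.1 kcal/mol of electronic energy to distort partner B and the electronic interaction energy of -19.3 kcal/mol between them add up to the barrier of 7.4 kcal/mol in electronic energy above the separated molecules at B3LYP-D3(BJ)/def2-SVP in the gas phase. Where the step ends is given by a reaction energy of -35.1 kcal/mol in electronic energy with zero-point energy between the separate, relaxed molecules of the two sides at ωB97M-V/def2-TZVP//B3LYP-D3(BJ)/def2-SVP in the gas phase. The climb itself comes out as a 17.3 kcal/mol barrier in electronic energy with zero-point energy above the separated molecules at ωB97M-V/def2-TZVP//B3LYP-D3(BJ)/def2-SVP in the gas phase. Against that figure, the blind forecast of 16.0 kcal/mol for the barrier in electronic energy with zero-point energy above the separated molecules at ωB97M-V/def2-TZVP//B3LYP-D3(BJ)/def2-SVP in the gas phase was 1.3 kcal/mol too low, which counts as a hit.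

One question is left, namely where on the path the saddle point stands. On average the two forming bonds stand at 31% of their change in bond order at the transition state. The blind forecast that the transition state would be early holds: the transition state is early.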